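`CC[N+:2](=[CH2:9])[O-:6].N#C[C:8](C#N)=[CH2:4]`

The bonds to make are C9-C8 and O6-C4, and the reaction that asks for them is `CC[N+:2](=[CH2:9])[O-:6].N#C[C:8](C#N)=[CH2:4]>>CC[N:2]1[CH2:9][C:8](C#N)(C#N)[CH2:4][O:6]1`. The step drawn here, read from left to right, is a 1,3-dipolar cycloaddition of a nitrone to an alkene.

Take the left side apart. The nitrone is `CC[N+:2](=[CH2:9])[O-:6]`. Its three reacting atoms run in a chain: the methylene end C9, the nitrogen N2 and the oxygen O6. C9 carries two hydrogens and is double-bonded to N2. N2 carries the ethyl group and bears the formal positive charge. O6 is bonded to N2 alone and bears the formal negative charge. The alkene is `N#C[C:8](C#N)=[CH2:4]`. Its two reacting atoms are C8 and C4, joined by the double bond. C8 bears both cyano groups, and C4 is a plain methylene end with two hydrogens.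

Now the connections. C9-C8 forms between the methylene end of the nitrone and the alkene carbon that holds the cyano groups. O6-C4 forms between the nitrone oxygen and the methylene end of the alkene. C9-N2 drops to a single bond, and C8-C4 drops to a single bond. N2-O6 is drawn as a single bond on both sides of the arrow. No pair of atoms bonded on the left comes apart on the right.

The product is `CC[N:2]1[CH2:9][C:8](C#N)(C#N)[CH2:4][O:6]1`. Its ring has five atoms: N2, C9, C8, C4 and O6 in that order, with O6 bonded back to N2. The drawing of the product shows no formal charges. The ethyl group is still on N2, and the two cyano groups are still on C8. C8 now has four carbon neighbours: C9, C4 and the two cyano carbons. The two methylene carbons, C9 and C4, end up on either side of C8, with C9 bonded to N2 and C4 bonded to O6.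

At the saddle point the reacting atoms form a ring of five atoms.

How far a bond has come means the share that it has made of its change in Wiberg bond order between the path's two ends; energies are electronic, at B3LYP-D3(BJ)/def2-SVP, in the gas phase, counted from the complex of the two partners. This step's barrier is 7.4 kcal/mol and its reaction energy -13.4 kcal/mol. The saddle point has C9-C8 at 2.45 Å (bond order 0.23) and O6-C4 at 1.70 Å (bond order 0.62). At the saddle point the two forming bonds have come 41% of their way on the mean; its class, 415 steps computed alike, has a median of 39%, with eight of ten from 30% to 42%: this step lies at the upper edge of that span, within a point of its end. These steps split at their median reaction energy, -20.9 kcal/mol: the more downhill half has its saddle points at a median of 37%, the other half at 41%: in this class the bonds have come less far at the saddle points of the more downhill steps; this step is of the less downhill half. Three classes, computed alike and ordered by their median reaction energies, each with that median and, behind it, the median of how far the bonds have come at its saddle points: 78 steps of the kind a Diels-Alder reaction with an alkyne as the dienophile: -54.9 kcal/mol, 29%; this step's own class, 415 steps: -20.9 kcal/mol, 39%; 158 steps of the kind a loss of carbon monoxide from a furan-2,3-dione to an alpha-oxoketene: +18.8 kcal/mol, 69%. A next step of this step's class has 9 points to allow for around the class's median: eight of ten or more of its steps keep within that; less far the more downhill that next step is.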